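The first thought on seeing `Fc1c(F)c(F)c([C@@H:5]2O[CH2:6][CH:9]=[CH:2]2)c(F)c1F>>Fc1c(F)c(F)c(-[c:5]2o[cH:6][cH:9][cH:2]2)c(F)c1F.[H][H]` goes to the two ring carbons next to the oxygen, the only saturated carbons of the five-membered ring. C5 carries H5 and the pentafluorophenyl group, C6 carries H6 and one more hydrogen, and C2 and C9 share the ring's double bond. The step drawn here, read from left to right, is a loss of dihydrogen from a five-membered ring (a 1,4-elimination across the ring). On the drawn structures H5-C5 and C6-H6 break, H5-H6 forms, C5-C2 and C9-C6 rise to double bonds, and C2-C9 drops to a single bond. In the product C5 keeps the aryl group, and the oxygen stays in the ring between C5 and C6.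

The forecaster pictured H5 and H6 leaving as one molecule while the ring became furan. The forecaster reasoned that two strong carbon-hydrogen bonds would have to be stretched a long way before the new bond between the hydrogens could pay for them. It reasoned that furan would repay less than a benzenoid ring. The forecaster reasoned that the ring oxygen and the aryl group should place the barrier a little below that of a purely hydrocarbon analogue. The forecaster expected the pentafluorophenyl group to stabilize any charge or radical character developing at C5. It reasoned that this group would weaken H5-C5 relative to C6-H6. The forecaster concluded that H5-C5 should be stretched a little further than C6-H6 at the transition state. It expected a central transition state.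

Take H5-C5 on the carbon that bears the aryl group: the calculation has H5-C5 measuring 1.10 Å at the reactant end of the path and H5-C5 measuring 1.51 Å at the transition state. The forecast of 1.55 Å for H5-C5 came out 0.04 Å too long, which counts as a hit. C6-H6, on the other carbon next to the oxygen, shows C6-H6 measuring 1.11 Å at the reactant end of the path and C6-H6 measuring 1.47 Å at the transition state. The forecast of 1.48 Å for C6-H6 came out 0.01 Å too long, which counts as a hit. C6-H6 at the transition state, 1.47 Å, is shorter than H5-C5, 1.51 Å. Between the two hydrogens the transition state has H5-H6 measuring 1.07 Å at the transition state, and the product end of the path has H5-H6 measuring 0.76 Å at the product end of the path.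

For the energies of this step, the level is ωB97M-V/def2-TZVP//B3LYP-D3(BJ)/def2-SVP in the gas phase and the energies are given in electronic energy, unless something else is named; a barrier is counted from the reactant at its lowest located minimum. The two sides of the step stand apart by a reaction energy of 13.9 kcal/mol in electronic energy between the separate, relaxed molecules of the two sides at ωB97M-V/def2-TZVP//B3LYP-D3(BJ)/def2-SVP in the gas phase. The pass between them is the next question. On the geometries optimised at B3LYP-D3(BJ)/def2-SVP, the saddle point's and those of the minima on both sides, the barrier in electronic energy above the reactant at its lowest located minimum in the gas phase comes to 51.7 kcal/mol at B3LYP-D3(BJ)/def2-SVP, 57.2 kcal/mol at M06-2X/6-31G(d), 50.5 kcal/mol at PBE0-D3(BJ)/def2-SVP, 55.3 kcal/mol at ωB97X-D/def2-SVP and 55.2 kcal/mol at ωB97M-V/def2-TZVP. The blind forecast of 47.0 kcal/mol for the barrier in electronic energy above the reactant at its lowest located minimum at ωB97M-V/def2-TZVP//B3LYP-D3(BJ)/def2-SVP in the gas phase came out 8.2 kcal/mol too low. On the medium, going from the gas phase to the SMD (solvation model based on density) continuum model of acetonitrile at B3LYP-D3(BJ)/def2-SVP, in electronic energy, moves the barrier, counted from the reactant at its lowest located minimum, by 0.6 kcal/mol, which counts as about the same. And for the other solvent, going from the gas phase to the SMD (solvation model based on density) continuum model of toluene at B3LYP-D3(BJ)/def2-SVP, in electronic energy, moves the barrier, counted from the reactant at its lowest located minimum, by 0.4 kcal/mol, which counts as about the same.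

How far have the bonds come at the transition state? Here by bond order is meant the Wiberg bond order in the IAO basis, by charge the IAO charge, at B3LYP-D3(BJ)/def2-SVP. The ring carries a C5-C2 bond order of 1.19 at the transition state, a C9-C6 bond order of 1.22 and a C2-C9 bond order of 1.66. Around the hydrogens stand an H5-C5 bond order of 0.45, a C6-H6 bond order of 0.49 and an H5-H6 bond order of 0.40. For H5 the charges are 0.14 e on H5 at the reactant end of the path and 0.00 e on H5 at the transition state. For H6 they are 0.13 e on H6 at the reactant end of the path and 0.02 e on H6 at the transition state. In terms of progress, H5-C5 stands at 51% of its change in bond order, and C6-H6 stands at 47% of its change in bond order. H5-H6 stands at 41% of its change in bond order. At the transition state, H5-C5 and C6-H6 are about equally far along, and along the path H5-C5 and C6-H6 change together. The path has a single stage, with a synchronicity of 0.94 at the transition state. The three forming and breaking bonds have made 46% of their change in bond order on average at the transition state. The blind forecast that the transition state would be central holds: the transition state is central.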